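`Br[C:4]#[N+:7][O-:8].C[C:9](c1ncco1)=[S:6]`

Note to self on this one. Left side: bromine is on C4 of `Br[C:4]#[N+:7][O-:8]`, and a methyl group and an oxazole ring are on C9 of `C[C:9](c1ncco1)=[S:6]`. Right side: `C[C@:9]1(c2ncco2)[O:8][N:7]=[C:4](Br)[S:6]1`.

As drawn, from left to right, this step is a 1,3-dipolar cycloaddition of a nitrile oxide to a thiocarbonyl group.

In the nitrile oxide, C4 is triply bonded to N7, N7 carries the formal plus charge and O8 the formal minus charge. The thiocarbonyl partner has S6 double-bonded to C9, and its oxazole ring is attached to C9 through the ring carbon between the ring nitrogen and the ring oxygen. The product is one neutral molecule built around a new ring of five atoms: C9, O8, N7, C4 and S6. Two bonds form: C4-S6 and O8-C9. No bond is gone outright in the drawing. S6-C9 drops to a single bond, and C4-N7 is drawn triple on the left and double on the right. In the product, C4 carries bromine, S6 and N7. C9 carries four different groups, namely methyl, the oxazole ring, O8 and S6, and it is drawn with a defined configuration.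

Both levels are run on one set of geometries, from B3LYP-D3(BJ)/def2-SVP; by reaction energy is meant the difference between the separate, relaxed molecules of the two sides; all energies are electronic energies in the gas phase. This step's reaction energy is -40.5 kcal/mol at B3LYP-D3(BJ)/def2-SVP and -39.1 kcal/mol at B3LYP-D3(BJ)/def2-TZVP; the shift is +1.4 kcal/mol. Over 71 counted steps of this class, the shift has a median of +2.3 kcal/mol, eight of ten from +1.0 kcal/mol to +3.2 kcal/mol; this step, one of those counted, lies inside that span. With a further step of this class in hand, the class's rule gives its reaction energy at B3LYP-D3(BJ)/def2-TZVP as the one at B3LYP-D3(BJ)/def2-SVP plus 2.3 kcal/mol, with a margin of 1.3 kcal/mol (how far the span above reaches from its median); such a margin covers the move from one level to the other and says nothing of the error left at the second. Worked on this step, -40.5 kcal/mol plus 2.3 kcal/mol makes -38.2 kcal/mol; the value computed at B3LYP-D3(BJ)/def2-TZVP is -39.1 kcal/mol, 0.9 kcal/mol away, inside the margin. On the same geometries the more reliable ωB97M-V/def2-TZVP gives this step a reaction energy of -50.1 kcal/mol.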